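`C=[C:6](C)[NH:8]N.N[CH:1]=[O:7]`

The ring of atoms in which the bonds change has four members at the saddle point, N8, C1, O7 and C6, in the step `C=[C:6](C)[NH:8]N.N[CH:1]=[O:7]>>C=[C:6](C)[O:7][CH:1](N)[NH:8]N`. The bonds that change in this step: a carbon-nitrogen bond forms, a carbon-oxygen bond forms, a carbon-nitrogen bond breaks and a carbon-oxygen double bond becomes a single bond; the members of its class, steps that start from two molecules, drawn from a public data set and recomputed here, share this pattern. The sorting looks at the changing bonds and at which of them share an atom, at nothing beyond in the molecules; the members hold up to 10 non-hydrogen atoms. One molecule, `C=[C:6](C)[NH:8]N`, is a hydrazine carrying an alkene group on one nitrogen. Its two nitrogens are bonded to each other, and N8 is the inner one: it bears one hydrogen, the terminal amino group and C6. C6 is an alkene carbon, double-bonded to a methylene end and also bearing a methyl group. The other molecule, `N[CH:1]=[O:7]`, is formamide. Its C1 bears one hydrogen and an amino group and is double-bonded to O7. Both molecules are neutral as drawn, with no formal charges on any atom. Each brings one bond to the ring: N8-C6 from the hydrazine and C1-O7 from formamide. Each of the two new bonds links an atom of one molecule to an atom of the other: N8-C1 forms between the inner nitrogen and the formamide carbon, and C6-O7 forms between the alkene carbon and the oxygen. N8-C6 breaks, and C1-O7 drops to a single bond. The product, `C=[C:6](C)[O:7][CH:1](N)[NH:8]N`, is a single molecule in which C1 bears a hydrogen, the amino group, O7 and N8, and O7 links C1 to C6, which now bears oxygen beside its methyl group and methylene end. Measured from the separated molecules, the two barriers share one level, B3LYP-D3(BJ)/def2-SVP, which also gave geometries and harmonic frequencies; each gas counts as ideal, 1 atm, 298.15 K; in this class two molecules meet at the saddle point. From electronic to Gibbs free energy a barrier adds three changes: zero-point energy, thermal enthalpy, and entropy times minus the temperature. A correction of +14.0 kcal/mol leads from this step's barrier of 61.3 kcal/mol in electronic energy to 75.3 kcal/mol in free energy. At the saddle point the two partners travel and tumble as one body; the free motion that is lost shows in the entropy term, +13.9 kcal/mol by itself. Four in five of 120 counted steps of the class show a correction from +11.8 kcal/mol to +15.4 kcal/mol, median +14.0 kcal/mol; this step's correction lies inside that range. Adding 14.0 kcal/mol to the electronic barrier of each of these steps gave the one in free energy to within 2.2 kcal/mol in at least four cases in five: the margin to keep. Checked on this step itself: 75.3 kcal/mol from the rule, 75.3 kcal/mol from the calculation, a distance of 0.0 kcal/mol, inside the margin.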